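Bonds to sort out in `C[C:6]#[CH:7].N#CC[S:1][OH:2]>>C/[CH:6]=[CH:7]/[S@@:1](CC#N)=[O:2]`: O2-H2 breaks, H2 goes over to C6, where C6-H2 forms, and C7-S1 forms between the sulfur and the end carbon of the alkyne. One molecule is propyne, a terminal alkyne: C7 is the end carbon and carries one hydrogen, while C6 is the inner carbon and carries a methyl group. The other is a sulfenic acid: S1 bears the hydroxyl group made up of O2 and H2, and on its other side a cyanomethyl group, a methylene joined to a cyano group. C6-C7 drops from a triple bond to a double bond. New in the product: C6 bears the former H2, C7 bears S1, and S1 is a sulfoxide sulfur with a double bond to O2. The alkene is drawn (E), with the methyl group on C6 and S1 on C7 on opposite sides.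

43 reactions that we have computed ourselves make up a card (a summary in numbers, counted over reactions of one class) of this reaction's class: each is, as drawn, a syn addition of a sulfenic acid to an alkyne over five centres, giving the vinyl sulfoxide; these reactions all pair a terminal alkyne with methanesulfenic acid or another sulfenic acid; where a reaction has more than one path, the card counts the one that forms the new stereogenic double bond in the (E) form. Among the card's reactions the group on the triple bond and the group on the sulfur of a sulfenic acid change; that is all in which they differ as drawn. Electronic energies throughout, at ωB97M-V/def2-TZVP//B3LYP-D3(BJ)/def2-SVP in the gas phase; barriers are measured from the separated molecules. From 9.9 kcal/mol to 17.8 kcal/mol run the middle eight tenths of the card's barriers; the median of all is 14.5 kcal/mol. With each member left out in turn, the median of the others misses its barrier by 2.6 kcal/mol on the mean and comes within two kcal/mol for 42% of them. For this reaction the estimate, the median of the other members, is 14.5 kcal/mol. This reaction's calculated barrier is 19.3 kcal/mol. This reaction's barrier falls over the upper end of the span of eight of ten of the card's barriers. The estimate came out 4.8 kcal/mol too low, a miss larger than the card's mean error of 2.6 kcal/mol. At the saddle point, eight of ten of the card's reactions show C6-H2 at 1.41 Å to 1.57 Å; estimate 1.49 Å, calculation 1.40 Å; eight of ten of the card's reactions show C7-S1 at 2.28 Å to 2.38 Å; estimate 2.33 Å, calculation 2.39 Å; eight of ten of the card's reactions show O2-H2 at 1.09 Å to 1.19 Å; estimate 1.14 Å, calculation 1.20 Å.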